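`C[Si](C)(C)C[C@@:7]1(F)[CH:2]=[CH:6][C:9]1=O`

Which bonds have to be made and broken when this ring opens?

The bonds to name are C9-C7, C9-C6, C2-C7 and C6-C2, in this reaction: `C[Si](C)(C)C[C@@:7]1(F)[CH:2]=[CH:6][C:9]1=O>>C[Si](C)(C)C/[C:7](F)=[CH:2]/[CH:6]=[C:9]=O`.

As drawn, from left to right, this step is an electrocyclic ring opening of a cyclobutenone to a vinylketene.

Start with the reactant, `C[Si](C)(C)C[C@@:7]1(F)[CH:2]=[CH:6][C:9]1=O`. Its ring has four atoms, all of them carbon. Walking round it, C7 is joined to C2, C2 is double-bonded to C6, C6 is joined to C9, and C9 closes the ring back to C7. C9 is the carbonyl carbon, with its doubly bonded oxygen outside the ring. C2 and C6 each bear one hydrogen. C7 bears no hydrogen; it carries a fluorine atom and a trimethylsilylmethyl group, whose methylene carbon links C7 to a silicon atom with three methyl groups. With C2 and C9 as its ring neighbours, C7 has four different substituents and is drawn as a stereocentre.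

The bond between the carbonyl carbon and the carbon bearing fluorine is the one to go: C9-C7 breaks, and the ring is open. No bond forms between atoms that were apart in the reactant, as the other three bonds named each join atoms already bonded there. Their orders change instead. C2-C7 rises to a double bond. C6-C2 drops to a single bond. C9-C6 rises to a double bond.

The product, `C[Si](C)(C)C/[C:7](F)=[CH:2]/[CH:6]=[C:9]=O`, is an open chain. C7 is now an alkene carbon and no longer a stereocentre, still bearing the fluorine atom and the trimethylsilylmethyl group, and the new double bond is drawn with that group and C6 trans. C9 now bears two double bonds, one to C6 and one to its oxygen.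

Both barriers count from the minimum at the reactant end of the path, at B3LYP-D3(BJ)/def2-SVP, with geometries and harmonic frequencies of that level, as an ideal gas at 298.15 K and 1 atm; in this class one molecule passes through the saddle point. A Gibbs free energy of activation adds to the electronic barrier the changes in zero-point energy, thermal enthalpy and, times minus the temperature, entropy. This reaction's barrier: 31.8 kcal/mol in electronic energy, 29.9 kcal/mol in free energy; the correction is -1.9 kcal/mol. The entropy term alone comes to -0.1 kcal/mol: a single molecule keeps its translation and nearly all its rotation on the way to the saddle point. 96 reactions of the class are counted: their median correction is -1.4 kcal/mol, and four of five run from -2.0 kcal/mol to -1.0 kcal/mol; here it lies inside that range. Among these reactions a correction of -1.4 kcal/mol brought the electronic barrier to the one in free energy, within a margin of 0.6 kcal/mol, in at least four cases in five. 31.8 kcal/mol less 1.4 kcal/mol leaves 30.4 kcal/mol; computed: 29.9 kcal/mol; the gap, 0.5 kcal/mol, lies inside the margin.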